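`CC(C)(C)/[CH:2]=[CH:9]/[CH2:5][O:8][CH:6]=[CH2:1]>>CC(C)(C)[C@@H:2]([CH2:1][CH:6]=[O:8])[CH:9]=[CH2:5]`

`C1CC1/[CH:2]=[CH:9]/[CH2:5][O:8][CH:6]=[CH2:1]>>C1CC1[C@@H:2]([CH2:1][CH:6]=[O:8])[CH:9]=[CH2:5]`

As drawn, from left to right, either reaction is a Claisen-type [3,3]-sigmatropic rearrangement of an allyl vinyl or allyl aryl ether, sulfide or amine.

Same core in both reactions: a six-atom chain, C1, C6, O8, C5, C9, C2, with the labels meaning the same atoms in each reactant. Both reactants are ethers. O8 links a vinyl group, where C6 is double-bonded to the terminal methylene C1, to an allyl unit, where the methylene C5 is attached to C9 and C9 is double-bonded to C2.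

Bond changes, for both members: C1-C2 forms between the two ends of the chain, and O8-C5 breaks. C6-O8 rises to a double bond. C5-C9 rises to a double bond. C1-C6 drops to a single bond. C9-C2 drops to a single bond.

The one group that differs sits on C2: a tert-butyl group in the tert-butyl member, a three-membered carbon ring in the cyclopropyl member. Note for later: C2 is itself a reacting atom, the one that gains the new bond to C1.

Each product is an aldehyde. O8 is the carbonyl oxygen on C6, C1 is a methylene linking C6 to C2, and C2 carries one hydrogen, the varied group and a vinyl group made of C9 and C5.

At 1.0 kcal/mol or less a gap counts as too close to call; each structure is the one optimised at B3LYP-D3(BJ)/def2-SVP, whatever the level of its energy; the two barriers have the same kind of zero: the reactant at its lowest located minimum; the barriers are given in electronic energy, in the gas phase.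

At M06-2X/def2-TZVP one finds a barrier of 35.6 kcal/mol for the tert-butyl member and of 34.3 kcal/mol for the cyclopropyl member, a gap of 1.3 kcal/mol with the cyclopropyl member as the lower.

The barriers at ωB97M-V/def2-TZVP are 34.5 kcal/mol for the tert-butyl member and 33.1 kcal/mol for the cyclopropyl member: the two lie 1.4 kcal/mol apart, and the cyclopropyl member has the lower barrier.

The change from M06-2X/def2-TZVP to ωB97M-V/def2-TZVP moves the tert-butyl member's barrier by -1.1 kcal/mol and the cyclopropyl member's by -1.2 kcal/mol: the gap (the cyclopropyl member's barrier less the tert-butyl member's) goes from -1.3 kcal/mol to -1.4 kcal/mol and so moves by 0.1 kcal/mol.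

Across 1,459 counted pairs of 1,490 reactions in this class, a single barrier moves by a median of 1.2 kcal/mol, the gap of a pair by a median of 0.2 kcal/mol, signs left aside; eight of ten gaps stay within 0.4 kcal/mol; 820 of the pairs have a gap that is called at M06-2X/def2-TZVP: at ωB97M-V/def2-TZVP the order is kept in 753 of these, turned round in none and too close to call in 67; the count takes in this pair too.

With a further pair of the class in view, carry the gap over from M06-2X/def2-TZVP to ωB97M-V/def2-TZVP unchanged and allow 0.4 kcal/mol, which covers eight cases of ten; against a gap's 0.2 kcal/mol, a barrier's own median move is 1.2 kcal/mol: twice as much or more; how true either level is lies outside these numbers.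

With 0.1 kcal/mol, the move of this pair's gap lies within the allowance of 0.4 kcal/mol; the pair's order holds: the cyclopropyl member has the lower barrier at M06-2X/def2-TZVP and at ωB97M-V/def2-TZVP.

How often such an estimate holds was counted on some computed cases of the class; for further cases it may hold less often.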